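Before any number, what do the drawn structures themselves say? In `Clc1ccccc1[C:3]#[N+:9][O-:5]` the carbon C3 carries a phenyl ring with a chlorine next to the point of attachment, is triply bonded to N9, and N9 bears the formal positive charge beside the negatively charged O5. In `CC/[CH:1]=[CH:8]/C=O` the double bond C1-C8 has an ethyl group on C1 and an aldehyde group on C8, the two lying trans across it. The product `CC[C@@H:1]1[C:3](c2ccccc2Cl)=[N:9][O:5][C@H:8]1C=O` is a five-membered ring as drawn. C3-C1 forms and O5-C8 forms in the same step. C3-N9 drops to a double bond, and C1-C8 drops to a single bond. The ethyl group ends up on the ring carbon beside C3, the aldehyde group on the ring carbon bonded to O5.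

At the saddle point the reacting atoms form a ring of five atoms, and the aldehyde's carbonyl group lies s-cis to the reacting double bond C1-C8. The saddle point and the minima on both sides were optimised at B3LYP-D3(BJ)/def2-SVP in the gas phase; each further level is a single point on those structures.

What has to be fixed before an energy means anything? The convention: unless something else is named, an energy here is an electronic energy at B3LYP-D3(BJ)/def2-SVP in the gas phase, and a barrier is counted from the separated molecules. How high is the climb at the geometry's own level? The calculation finds a barrier in electronic energy above the separated molecules at B3LYP-D3(BJ)/def2-SVP in the gas phase that comes to 7.5 kcal/mol. And where does the ring closure end? The product side comes out as a -36.7 kcal/mol reaction energy in electronic energy between the separate, relaxed molecules of the two sides at B3LYP-D3(BJ)/def2-SVP in the gas phase.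

A sceptic now asks how firmly this number is tied to its level. What happens when the same name is kept but the dispersion term is left off? As for the barrier, going from B3LYP-D3(BJ)/def2-SVP to B3LYP/def2-SVP//B3LYP-D3(BJ)/def2-SVP, in electronic energy in the gas phase, raises the barrier, counted from the separated molecules, by 9.5 kcal/mol. That single point yields a barrier in electronic energy above the separated molecules at B3LYP/def2-SVP//B3LYP-D3(BJ)/def2-SVP in the gas phase that comes to 17.0 kcal/mol, and beside it stands a -27.3 kcal/mol reaction energy in electronic energy between the separate, relaxed molecules of the two sides at B3LYP/def2-SVP//B3LYP-D3(BJ)/def2-SVP in the gas phase.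

What of the other basis set under that name? Here one obtains a barrier in electronic energy above the separated molecules at B3LYP/6-31G(d)//B3LYP-D3(BJ)/def2-SVP in the gas phase that comes to 15.6 kcal/mol. Set against the starting level, going from B3LYP-D3(BJ)/def2-SVP to B3LYP/6-31G(d)//B3LYP-D3(BJ)/def2-SVP, in electronic energy in the gas phase, raises the barrier, counted from the separated molecules, by 8.2 kcal/mol.

Next in the row of names comes the second level with a dispersion term. For it, going from B3LYP-D3(BJ)/def2-SVP to PBE0-D3(BJ)/def2-SVP//B3LYP-D3(BJ)/def2-SVP, in electronic energy in the gas phase, moves the barrier, counted from the separated molecules, by 0.1 kcal/mol, which counts as about the same. Its product side is a -43.1 kcal/mol reaction energy in electronic energy between the separate, relaxed molecules of the two sides at PBE0-D3(BJ)/def2-SVP//B3LYP-D3(BJ)/def2-SVP in the gas phase.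

One name remains, with the triple-zeta basis. What does it make of the same saddle point? In the comparison, going from B3LYP-D3(BJ)/def2-SVP to M06-2X/def2-TZVP//B3LYP-D3(BJ)/def2-SVP, in electronic energy in the gas phase, raises the barrier, counted from the separated molecules, by 8.9 kcal/mol. The ring closure there has a -39.0 kcal/mol reaction energy in electronic energy between the separate, relaxed molecules of the two sides at M06-2X/def2-TZVP//B3LYP-D3(BJ)/def2-SVP in the gas phase. The climb itself is a barrier in electronic energy above the separated molecules at M06-2X/def2-TZVP//B3LYP-D3(BJ)/def2-SVP in the gas phase that comes to 16.4 kcal/mol. Outside that comparison, ωB97M-V/def2-TZVP, which benchmarks usually find more accurate, gives this step a barrier of 12.2 kcal/mol and a reaction energy of -43.8 kcal/mol on the same geometries.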